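Notes to self: one ketene skeleton, two groups on it. As drawn, the 2-furyl case is `C[C:2](=[O:9])[C:3](c1ccco1)=[C:6]=[O:7].C[CH:5]=[O:10]>>C[C:2]1=[C:3](c2ccco2)[C:6](=[O:7])[O:10][C@H:5](C)[O:9]1` and the acetyl case is `CC(=O)[C:3]([C:2](C)=[O:9])=[C:6]=[O:7].C[CH:5]=[O:10]>>CC(=O)[C:3]1=[C:2](C)[O:9][C@@H:5](C)[O:10][C:6]1=[O:7]`. Both ketenes carry on C3 an acetyl group whose carbonyl is C2 and O9, and the ketene end is C6 and O7. C3 also bears the group that varies: a 2-furyl ring in one member, a second acetyl group in the other. The aldehyde partner, `C[CH:5]=[O:10]`, brings C5 and O10. Two bonds form, O9-C5 and C6-O10. Each product as drawn is a six-membered ring.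

So where does the change sit? C3 itself gains no bond and loses none. It is joined directly to C6, where O10 arrives, and to C2, whose oxygen O9 reaches for C5.

The forecaster reasoned that a second acetyl group on C3 would take up electron density arriving there as O10 approached. It expected the same group to make C6 more attractive to O10 from the start. The 2-furyl ring was thought to donate into the ketene and to blunt C6. The forecaster concluded that the acetyl member would have the lower barrier, and that the gap would be a clear one.

Unless something else is named, an energy here is an electronic energy at ωB97M-V/def2-TZVP on geometries from B3LYP-D3(BJ)/def2-SVP in the gas phase, and a barrier is counted from the separated molecules. The blind forecast that the acetyl member would have the lower barrier does not hold: the barrier in electronic energy above the separated molecules at ωB97M-V/def2-TZVP//B3LYP-D3(BJ)/def2-SVP in the gas phase for the acetyl member, 6.2 kcal/mol, is higher than that for the 2-furyl member, 4.4 kcal/mol. Going from the 2-furyl member to the acetyl member, the barrier in electronic energy above the separated molecules at ωB97M-V/def2-TZVP//B3LYP-D3(BJ)/def2-SVP in the gas phase of the acetyl member lies 1.8 kcal/mol above that of the 2-furyl member. The size of that difference comes next. The blind forecast of 2.5 kcal/mol for the gap by which the acetyl member would lie below the other, both barriers taken in electronic energy above the separated molecules at ωB97M-V/def2-TZVP//B3LYP-D3(BJ)/def2-SVP in the gas phase, came out 4.3 kcal/mol too large.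

On to the saddle points. Bond orders are Wiberg bond orders in the IAO basis and charges are IAO charges, at B3LYP-D3(BJ)/def2-SVP. C6 stands right beside the varied group. The bond to look at is C6-O10. C6-O10 at the transition state of the 2-furyl member, 2.07 Å, is longer than that bond at the transition state of the acetyl member, 2.02 Å. Then O9-C5 and the atoms of both new bonds, where the two members are about the same in the O9-C5 distance, the charge on O9, the charge on C6, the charge on C5 and the charge on O10, all at the transition state. Inside the 2-furyl member, O9-C5 at the transition state of the 2-furyl member, 2.23 Å, is longer than C6-O10, 2.07 Å. Inside the acetyl member, O9-C5 at the transition state of the acetyl member, 2.20 Å, is longer than C6-O10, 2.02 Å. Placed on the path, the transition state is early in both members.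

The step ends at the products, and the reaction energy in electronic energy between the separate, relaxed molecules of the two sides at ωB97M-V/def2-TZVP//B3LYP-D3(BJ)/def2-SVP in the gas phase for the acetyl member, -31.7 kcal/mol, is higher than that for the 2-furyl member, -34.8 kcal/mol. Last, back to the barriers, where the barrier in electronic energy above the separated molecules at B3LYP-D3(BJ)/def2-SVP in the gas phase for the 2-furyl member, 0.8 kcal/mol, and that for the acetyl member, 0.8 kcal/mol, are about the same.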